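Which end of the triple bond meets which end of the nitrogen chain? Begin with what the two molecules offer. `C[N:3]=[N+:6]=[N-:4]` is a chain of three nitrogens: N3 carries the methyl group, N6 stands in the middle and N4 is the terminal nitrogen. `Fc1ccccc1[C:1]#[CH:8]` has a triple bond between C1 and C8: C1 carries the fluorinated phenyl ring and C8 carries a hydrogen. The two ends of each molecule differ, and a ring can close in two ways.

Under the name substituted carbon at substituted nitrogen, the ring closes as `C[N:3]=[N+:6]=[N-:4].Fc1ccccc1[C:1]#[CH:8]>>C[n:3]1[n:6][n:4][cH:8][c:1]1-c1ccccc1F`. Here N3-C1 forms, N4-C8 forms, and the product is `Cn1nncc1-c1ccccc1F`, with the methyl group and the fluorinated ring on neighbouring ring atoms. Under the name substituted carbon at terminal nitrogen, the pairing turns round: `C[N:3]=[N+:6]=[N-:4].Fc1ccccc1[C:1]#[CH:8]>>C[n:3]1[n:6][n:4][c:1](-c2ccccc2F)[cH:8]1`. Now N3-C8 forms, N4-C1 forms, and the product is `C[n:3]1[cH:8][c:1](-c2ccccc2F)[n:4][n:6]1`, where C8, bearing its hydrogen, stands between N3 and C1. Each product holds a five-membered ring of three nitrogens and two carbons. The drawings stop there.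

What must a sceptic know before naming either pairing? Three things: how the new bonds stand at each transition state, how high each barrier is, and where the two transition states differ.

Take the geometry. In each path the reacting atoms form a ring of five atoms at the transition state. Are the two new bonds equally long when N3 pairs with C1? In the calculation, N4-C8 at the transition state of the substituted carbon at substituted nitrogen path, 2.11 Å, is shorter than N3-C1, 2.25 Å. The same question goes to the pairing of N3 with C8. Here N4-C1 at the transition state of the substituted carbon at terminal nitrogen path, 2.31 Å, is longer than N3-C8, 2.08 Å.

Lengths alone leave a further question open: where along its path does each saddle point stand? Any charge read later needs a definition too: by bond order is meant the Wiberg bond order in the IAO basis, by charge the IAO charge, at B3LYP-D3(BJ)/def2-SVP. On position, the transition state is early in both paths.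

Now the heights, and a height means little until its terms are fixed: unless the sentence names something else, read every energy as electronic energy at ωB97M-V/def2-TZVP on geometries from B3LYP-D3(BJ)/def2-SVP in the gas phase and every barrier as measured from the separated molecules. Both paths leave from the same two molecules. How high is each barrier, then? Going from the substituted carbon at substituted nitrogen path to the substituted carbon at terminal nitrogen path raises the barrier in electronic energy above the separated molecules at ωB97M-V/def2-TZVP//B3LYP-D3(BJ)/def2-SVP in the gas phase by 1.3 kcal/mol, from 18.8 kcal/mol to 20.1 kcal/mol. On these barriers, the substituted carbon at substituted nitrogen path is favoured over the substituted carbon at terminal nitrogen path, of the paths computed.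

What separates the two transition states? Start with the nitrogen ends of the chain, where the two paths are about the same in the charge on N3 and the charge on N4, all at the transition state. The alkyne carbons are the next place to look. One saddle point has a charge of -0.02 e on C1 at the transition state of the substituted carbon at substituted nitrogen path and a charge of -0.20 e on C8. The other has a charge of -0.05 e on C1 at the transition state of the substituted carbon at terminal nitrogen path and a charge of -0.18 e on C8.

And the far end of each path, the two ring products? There, the reaction energy in electronic energy between the separate, relaxed molecules of the two sides at ωB97M-V/def2-TZVP//B3LYP-D3(BJ)/def2-SVP in the gas phase on the substituted carbon at terminal nitrogen path, -78.1 kcal/mol, is lower than that on the substituted carbon at substituted nitrogen path, -75.5 kcal/mol.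

A sceptic asks one thing more: does the order of the two barriers hang on the method? In this calculation, the barrier in electronic energy above the separated molecules at B3LYP-D3(BJ)/def2-SVP in the gas phase on the substituted carbon at substituted nitrogen path, 12.9 kcal/mol, is lower than that on the substituted carbon at terminal nitrogen path, 14.9 kcal/mol.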